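`C[CH:3]=[C:7]=O.CC(C)(C)[CH:5]=[O:8]`

Two new bonds have to be made, C3-C5 and C7-O8. Of the bonds already present, C3-C7 drops to a single bond and C5-O8 drops to a single bond. Both of these pairs of atoms stay bonded.

The whole change is `C[CH:3]=[C:7]=O.CC(C)(C)[CH:5]=[O:8]>>CC(C)(C)[C@@H:5]1[C@@H:3](C)[C:7](=O)[O:8]1`. In the ketene `C[CH:3]=[C:7]=O`, C3 bears the methyl group and C7 bears the carbonyl oxygen. In the aldehyde `CC(C)(C)[CH:5]=[O:8]`, C5 bears the tert-butyl group and O8 is the carbonyl oxygen. The product `C[C@H:3]1[C:7](=O)[O:8][C@@H:5]1C(C)(C)C` is a four-membered ring of C3, C7, O8 and C5, and C7 keeps a carbonyl oxygen outside that ring.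

At which level were the structures found? The saddle point and the minima on both sides were optimised at B3LYP-D3(BJ)/def2-SVP, in the gas phase. Every other level named below is a single point on those geometries.

How high is the barrier at the level of the optimisation, and what does the reaction energy come to? Barriers are counted from the separated molecules; unless something else is named they are given in electronic energy, in the gas phase, at B3LYP-D3(BJ)/def2-SVP. The step carries an 18.3 kcal/mol barrier in electronic energy above the separated molecules at B3LYP-D3(BJ)/def2-SVP in the gas phase. For the two sides of the equation, the calculation puts a -33.9 kcal/mol reaction energy in electronic energy between the separate, relaxed molecules of the two sides at B3LYP-D3(BJ)/def2-SVP in the gas phase.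

What do the other levels give for these two quantities, and how far does each barrier lie from the value just stated? Each level below gets its own answer.

Take M06-2X/6-311+G(d,p) to begin with. The saddle point comes out with a 23.5 kcal/mol barrier in electronic energy above the separated molecules at M06-2X/6-311+G(d,p)//B3LYP-D3(BJ)/def2-SVP in the gas phase. The two sides of the reaction stand at a -33.6 kcal/mol reaction energy in electronic energy between the separate, relaxed molecules of the two sides at M06-2X/6-311+G(d,p)//B3LYP-D3(BJ)/def2-SVP in the gas phase. Set against B3LYP-D3(BJ)/def2-SVP, M06-2X/6-311+G(d,p)//B3LYP-D3(BJ)/def2-SVP raises the barrier, counted from the separated molecules, by 5.2 kcal/mol, both in electronic energy in the gas phase.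

What of PBE0-D3(BJ)/def2-TZVP, the next name on the list of functionals? Here the step has a 17.6 kcal/mol barrier in electronic energy above the separated molecules at PBE0-D3(BJ)/def2-TZVP//B3LYP-D3(BJ)/def2-SVP in the gas phase. Its reaction energy appears as a -37.5 kcal/mol reaction energy in electronic energy between the separate, relaxed molecules of the two sides at PBE0-D3(BJ)/def2-TZVP//B3LYP-D3(BJ)/def2-SVP in the gas phase. Set against B3LYP-D3(BJ)/def2-SVP, PBE0-D3(BJ)/def2-TZVP//B3LYP-D3(BJ)/def2-SVP moves the barrier, counted from the separated molecules, by 0.7 kcal/mol, which counts as about the same, both in electronic energy in the gas phase.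

And ωB97M-V/def2-TZVP? This single point yields a 22.3 kcal/mol barrier in electronic energy above the separated molecules at ωB97M-V/def2-TZVP//B3LYP-D3(BJ)/def2-SVP in the gas phase. For the ring as a whole, set beside the two starting molecules, there is a -35.0 kcal/mol reaction energy in electronic energy between the separate, relaxed molecules of the two sides at ωB97M-V/def2-TZVP//B3LYP-D3(BJ)/def2-SVP in the gas phase. Set against B3LYP-D3(BJ)/def2-SVP, ωB97M-V/def2-TZVP//B3LYP-D3(BJ)/def2-SVP raises the barrier, counted from the separated molecules, by 4.0 kcal/mol, both in electronic energy in the gas phase.

Two levels remain, and they differ in basis set. What does each of them give, taking one basis set and then the other?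

The first of the pair assigns the step a 21.5 kcal/mol barrier in electronic energy above the separated molecules at ωB97X-D/def2-SVP//B3LYP-D3(BJ)/def2-SVP in the gas phase. Its figure for the reaction is a -39.8 kcal/mol reaction energy in electronic energy between the separate, relaxed molecules of the two sides at ωB97X-D/def2-SVP//B3LYP-D3(BJ)/def2-SVP in the gas phase. Set against B3LYP-D3(BJ)/def2-SVP, ωB97X-D/def2-SVP//B3LYP-D3(BJ)/def2-SVP raises the barrier, counted from the separated molecules, by 3.2 kcal/mol, both in electronic energy in the gas phase.

The second of the pair assigns the step a 23.6 kcal/mol barrier in electronic energy above the separated molecules at ωB97X-D/def2-TZVP//B3LYP-D3(BJ)/def2-SVP in the gas phase. Its figure for the reaction is a -34.4 kcal/mol reaction energy in electronic energy between the separate, relaxed molecules of the two sides at ωB97X-D/def2-TZVP//B3LYP-D3(BJ)/def2-SVP in the gas phase. Set against B3LYP-D3(BJ)/def2-SVP, ωB97X-D/def2-TZVP//B3LYP-D3(BJ)/def2-SVP raises the barrier, counted from the separated molecules, by 5.3 kcal/mol, both in electronic energy in the gas phase.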